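Here is the step for today: `COC(=O)c1ccc(-c2cc[n:5][c:8]([N:7]=[N+:9]=[N-:3])c2)cc1>>COC(=O)c1ccc(-c2cc[n:5]3[c:8](c2)[n:7][n:9][n:3]3)cc1`. The forecaster thought at once of the ring nitrogen N5 and of the azide on the neighbouring carbon C8. Read the drawing with me before we follow that thought. The chain N7, N9, N3 hangs on C8, N3 is its free end, and C8 is bonded to N5. On the right of the arrow a five-membered ring is fused to the six-membered ring. N3 has to reach N5, and the new bond N5-N3 forms. The other aryl ring, with its ester group, stays as drawn. The step drawn here, read from left to right, is an azide-tetrazole ring closure.

What controls the height of the barrier, if all you have is the drawing? The forecaster reasoned that it should depend on how readily N5 donates and how easily the azide bends. It judged the nitrogen of a six-membered ring of this kind to be a modest donor. And the ester? The forecaster argued that the aryl group bearing it would pull electron density out of the ring and leave N5 a slightly weaker donor. The forecaster expected the barrier to sit a little above that of an unsubstituted ring.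

What about the transition state itself? The forecaster pictured the new bond as still long there, beyond a finished single bond between two nitrogens and well inside the separation in the reactant. The forecaster reasoned that the new bond and the rearrangement of the azide would both be only partly advanced, and it concluded that the transition state should be central.

Now open the calculation. Energies are given in electronic energy with zero-point energy at ωB97M-V/def2-TZVP//B3LYP-D3(BJ)/def2-SVP in the gas phase, unless something else is named, and a barrier is counted from the minimum at the reactant end of the path. How high is the barrier, then? The calculation arrives at a 19.6 kcal/mol barrier in electronic energy with zero-point energy above the minimum at the reactant end of the path at ωB97M-V/def2-TZVP//B3LYP-D3(BJ)/def2-SVP in the gas phase. The blind forecast of 23.0 kcal/mol for the barrier in electronic energy with zero-point energy above the minimum at the reactant end of the path at ωB97M-V/def2-TZVP//B3LYP-D3(BJ)/def2-SVP in the gas phase was 3.4 kcal/mol too high. The closure comes with a reaction energy of -3.1 kcal/mol in electronic energy with zero-point energy between the minima at the two ends of the path at ωB97M-V/def2-TZVP//B3LYP-D3(BJ)/def2-SVP in the gas phase. The path runs in one stage.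

Next, the geometry of the saddle point. The optimised structure has N5-N3 measuring 1.98 Å at the transition state. The forecast of 1.98 Å for N5-N3 was exactly right, which counts as a hit. For comparison, take N5-N3 measuring 1.35 Å at the product end of the path.

A word on the scale of the remaining numbers: the charges are IAO charges and the bond orders are of Wiberg's kind, in the IAO basis, at B3LYP-D3(BJ)/def2-SVP. Look first at the two atoms that meet. For N5 you read a charge of -0.32 e on N5 at the reactant end of the path and a charge of -0.18 e on N5 at the transition state. N3 shows a charge of -0.13 e on N3 at the reactant end of the path and a charge of -0.07 e on N3 at the transition state.

How far have the bonds come? The computed structure has an N5-N3 bond order of 0.45, a C8-N7 bond order of 1.18 and an N9-N3 bond order of 2.09. N5-N3 has covered 37% of the way to its product bond order. The blind forecast that the transition state would be central does not hold: the saddle point is early.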